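`[CH2:5]=[N+:8]=[N-:7].COC(=O)[C:3](NC(C)=O)=[CH2:6]`

Student: If a paper quotes a barrier for this cycloaddition, how does that number depend on the level named beside it?

Tutor: Begin with the ring of five reacting atoms at the saddle point: C5, N8 and N7 from `[CH2:5]=[N+:8]=[N-:7]`, and C3 and C6 from `COC(=O)[C:3](NC(C)=O)=[CH2:6]`. At that saddle point the ester carbonyl group is s-trans to the reacting C6-C3 double bond. Read the bonds off the drawings. C5 is the methylene end of the three-atom partner and N7 is its terminal nitrogen, drawn with the negative formal charge. C6 is the methylene end of the alkene, and C3 is the carbon that carries both the ester group and the acetamido group. C5-C6 forms and N7-C3 forms, two new bonds in the same step. C6-C3 drops to a single bond, and C5-N8 drops to a single bond as well. The product is `COC(=O)[C@@:3]1(NC(C)=O)[N:7]=[N:8][CH2:5][CH2:6]1`, in which N7 and N8 are drawn with a double bond between them and C3 is a stereocentre.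

Now to your question, which splits into two. How high is the saddle point above the two separate molecules? And what do other levels give for that same height?

A word on how the numbers come about. The saddle point and the minima on both sides were optimised at B3LYP-D3(BJ)/def2-SVP in the gas phase; every other level is a single point on those structures. For the convention, what follows is electronic energy at B3LYP-D3(BJ)/def2-SVP in the gas phase wherever nothing else is named, with each barrier counted from the separated molecules.

At the geometry's own level the two molecules meet a barrier in electronic energy above the separated molecules at B3LYP-D3(BJ)/def2-SVP in the gas phase that comes to 4.8 kcal/mol. I take the other levels name by name, starting with the same functional in another basis set. There the calculation finds a barrier in electronic energy above the separated molecules at B3LYP-D3(BJ)/def2-TZVP//B3LYP-D3(BJ)/def2-SVP in the gas phase that comes to 7.0 kcal/mol. Next in the triple-zeta group comes a barrier in electronic energy above the separated molecules at M06-2X/def2-TZVP//B3LYP-D3(BJ)/def2-SVP in the gas phase that comes to 9.5 kcal/mol. The third of that group yields a barrier in electronic energy above the separated molecules at PBE0-D3(BJ)/def2-TZVP//B3LYP-D3(BJ)/def2-SVP in the gas phase that comes to 5.8 kcal/mol. Two levels remain, and they share a functional. With one basis set the result is a barrier in electronic energy above the separated molecules at ωB97X-D/6-311+G(d,p)//B3LYP-D3(BJ)/def2-SVP in the gas phase that comes to 8.5 kcal/mol. With the other it is a barrier in electronic energy above the separated molecules at ωB97X-D/def2-SVP//B3LYP-D3(BJ)/def2-SVP in the gas phase that comes to 8.4 kcal/mol.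

Only now the shifts against the geometry's own level, in the same order. Going from B3LYP-D3(BJ)/def2-SVP to B3LYP-D3(BJ)/def2-TZVP//B3LYP-D3(BJ)/def2-SVP, in electronic energy in the gas phase, raises the barrier, counted from the separated molecules, by 2.2 kcal/mol. Going from B3LYP-D3(BJ)/def2-SVP to M06-2X/def2-TZVP//B3LYP-D3(BJ)/def2-SVP, in electronic energy in the gas phase, raises the barrier, counted from the separated molecules, by 4.7 kcal/mol. Going from B3LYP-D3(BJ)/def2-SVP to ωB97X-D/6-311+G(d,p)//B3LYP-D3(BJ)/def2-SVP, in electronic energy in the gas phase, raises the barrier, counted from the separated molecules, by 3.7 kcal/mol. Going from B3LYP-D3(BJ)/def2-SVP to ωB97X-D/def2-SVP//B3LYP-D3(BJ)/def2-SVP, in electronic energy in the gas phase, raises the barrier, counted from the separated molecules, by 3.6 kcal/mol.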